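`c1ccc(O[C@H:8]2[CH:6]=[CH:7][S:5]2)cc1`

The bond that has to break is S5-C8: `c1ccc(O[C@H:8]2[CH:6]=[CH:7][S:5]2)cc1>>c1ccc(O/[CH:8]=[CH:6]/[CH:7]=[S:5])cc1`. No new bond joins two atoms that stood apart. S5-C7 rises to a double bond. C6-C8 rises to a double bond. C7-C6 drops to a single bond. The phenoxy group stands on C8, and it stays there. The reactant is a ring of four atoms, and the product is an open chain. As drawn, from left to right, this step is a four-electron ring opening of a 2H-thiete.

Now I ask what is open. How high is the saddle point between these two ends? One saddle point can carry several values, all correct. Which kind of energy am I quoting? From which zero am I counting? I fix the terms before I touch a number: here the level is ωB97M-V/def2-TZVP//B3LYP-D3(BJ)/def2-SVP in the gas phase, energies are told in electronic energy and a barrier is measured from the reactant at its lowest located minimum, save where something else is named.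

I start from the bare electronic energy. This opening has a barrier of 14.4 kcal/mol at ωB97M-V/def2-TZVP//B3LYP-D3(BJ)/def2-SVP in the gas phase, in electronic energy, above the reactant at its lowest located minimum. That is my base value, and I keep it in view.

Then I move along the kinds of energy, one at a time. Zero-point energy is the vibrational energy that a molecule keeps even at absolute zero. Once it is in, I write down a barrier of 13.7 kcal/mol at ωB97M-V/def2-TZVP//B3LYP-D3(BJ)/def2-SVP in the gas phase, in electronic energy with zero-point energy, above the reactant at its lowest located minimum. The barrier, counted from the reactant at its lowest located minimum, moves by 0.7 kcal/mol when electronic energy with zero-point energy takes the place of electronic energy at B3LYP-D3(BJ)/def2-SVP in the gas phase: the two values count as about the same.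

Enthalpy is the next kind. I write down a barrier of 13.5 kcal/mol at ωB97M-V/def2-TZVP//B3LYP-D3(BJ)/def2-SVP in the gas phase, in enthalpy, above the reactant at its lowest located minimum. The barrier, counted from the reactant at its lowest located minimum, moves by 0.9 kcal/mol when enthalpy takes the place of electronic energy at B3LYP-D3(BJ)/def2-SVP in the gas phase: the two values count as about the same.

Now I go on to free energy. The calculation yields a barrier of 14.0 kcal/mol at ωB97M-V/def2-TZVP//B3LYP-D3(BJ)/def2-SVP in the gas phase, in free energy (harmonic, 1 atm), above the reactant at its lowest located minimum. The barrier, counted from the reactant at its lowest located minimum, moves by 0.4 kcal/mol when free energy (harmonic, 1 atm) takes the place of electronic energy at B3LYP-D3(BJ)/def2-SVP in the gas phase: the two values count as about the same.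

I switch the standard state next. My note now reads a barrier of 14.0 kcal/mol at ωB97M-V/def2-TZVP//B3LYP-D3(BJ)/def2-SVP in the gas phase, in free energy (harmonic, 1 M), above the reactant at its lowest located minimum.

Then the low modes get their own treatment. I go back to the standard state I began with, and I record a barrier of 13.9 kcal/mol at ωB97M-V/def2-TZVP//B3LYP-D3(BJ)/def2-SVP in the gas phase, in free energy (low modes after Grimme, 1 atm), above the reactant at its lowest located minimum. I switch the standard state once again. That leaves a barrier of 13.9 kcal/mol at ωB97M-V/def2-TZVP//B3LYP-D3(BJ)/def2-SVP in the gas phase, in free energy (low modes after Grimme, 1 M), above the reactant at its lowest located minimum.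

I am done with the kinds of energy. One question remains: where does the count begin? Every barrier so far counts from the reactant at its lowest located minimum. The path itself has a start of its own. I go back to electronic energy for this. The climb comes out as a barrier of 12.5 kcal/mol at ωB97M-V/def2-TZVP//B3LYP-D3(BJ)/def2-SVP in the gas phase, in electronic energy, above the minimum at the reactant end of the path.

Where does the step lead? I turn to the product end.

The step has a reaction energy of -8.2 kcal/mol at ωB97M-V/def2-TZVP//B3LYP-D3(BJ)/def2-SVP in the gas phase, in electronic energy, between the minima at the two ends of the path. The step shows a reaction energy of -13.4 kcal/mol at B3LYP-D3(BJ)/def2-SVP in the gas phase, in electronic energy, between the minima at the two ends of the path.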